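How high is the barrier to turning one ring of this molecule past the other? Take the drawing: `O[C:3]([c:6]1sc(SC(C)C)[c:4]([C:1]#N)[c:9]1-[c:10]1[cH:8]ccc[c:7]1[O:2]C)=O`. No bond forms or breaks here, and you start and end on the same drawing. Your eye goes to C10-C9, which joins a benzene ring to a thiophene ring, and the thiophene ring also carries an isopropyl sulfide group on the carbon beside its ring sulfur. What kind of motion is this? What happens here is a biaryl-type turn through the plane. What sits around the turning bond? Next to the axis, C8 bears a hydrogen, C7 bears a methoxy group, C4 bears a cyano group and C6 bears an acyl carbon. OrbMol v2 (a neural network potential) provided energies and structures.

The forecaster, given only the drawing and the motion, saw a crowded thiophene carbon, C9, flanked by the acid on C6 and the cyano group on C4, and reasoned that the five-membered ring splayed its substituents outward and spared some strain compared with a true biphenyl. At the start the rings were expected to sit well twisted, since conjugation was weak against the clashes on both sides, and the acid might lean its hydrogen toward the methoxy oxygen and deepen that minimum a little. In the flat form O2 had to pass the cyano carbon C1, and the forecaster judged that group slim but rigid, unable to turn away, with the oxygen lone pairs repelling its triple bond. The methoxy methyl was to point away from the crowding, and the bond angles were to splay outward. On the other edge H8 had to pass the acid carbon C3, and the acid could twist out of the thiophene plane at some cost in conjugation and in any friendly contact from the start. Both edges looked strained yet relievable through bending and ring buckling. The forecaster therefore settled on a moderate barrier, above a simple single-ortho biaryl and well short of locked atropisomers.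

Now you can turn to the calculation. The potential stands in for ωB97M-V with def2-TZVPD. What do the rings do on the way? The angle between the two ring planes goes from about 60° in the starting form to 3° at the top of the barrier and to about 60° in the final form. Who meets whom? At the top of the barrier C7 faces C4 and C8 faces C6. The dihedral angle C7-C10-C9-C6 is 174° at the top of the barrier. Which contacts tighten? At the top of the barrier, where C7 meets C4, O2···C1 is down to 2.41 Å. Where C8 passes C6, the nearest approach is H8···C3 at 2.20 Å. What happens at the axis itself? C10-C9 comes to 1.50 Å at the top of the barrier, against 1.48 Å in the starting form and 1.48 Å in the final form. At the top of the barrier the angle C8-C10-C9 comes to 120°; it is 122° in the starting form and 121° in the final form. What else moves with the rings? C6-C3 turns as well on the way.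

How high, then? Counting starts at the starting form, in gas-phase electronic energy. The calculation returns a barrier of 19.2 kcal/mol. The barrier belongs to a single initial conformer. The end minus the start comes to 0.6 kcal/mol, and the two count as level. A second flat form, C7 beside C6, was left out. How did the forecast fare? For the barrier the forecast stood at 13.0 kcal/mol, 6.2 kcal/mol too low. On the twist at the start the forecaster said 65°, which is about 5° too wide.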